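What sits on the reacting atoms of `O=c1o[cH:5][cH:1][cH:7][cH:4]1.COC(=O)[C:9](OC(C)=O)=[CH2:2]>>COC(=O)[C@@:9]1(OC(C)=O)[C@H:4]2C(=O)O[C@H:5]([CH:1]=[CH:7]2)[CH2:2]1`? C9 carries an ester group and an acetoxy group, and C2 is a bare methylene end. In the six-membered ring, C4 is bonded to the carbonyl carbon and C5 to the ring oxygen, with C1 and C7 linking them.

The step drawn here, read from left to right, is a Diels-Alder reaction of a 2-pyrone with an alkene.

The drawing demands that C4-C9 and C5-C2 form, C7-C1 rises to a double bond, and C9-C2, C4-C7 and C1-C5 drop to single bonds.

What could be said before any calculation? From the structures one would expect a poor diene. The forecaster reasoned that the ring would have delocalization to give up and that its lactone would make its pi system less nucleophilic. It thought the ester group on C9 would activate the alkene and that the acetoxy group would partly offset this. The forecaster judged that the alkene should end up moderately activated. The forecaster argued that two sigma bonds replacing two pi bonds should release energy. It expected lost ring delocalization, the new bicyclic frame and the quaternary centre at C9 to offset part of that.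

What has to be fixed before any energy is quoted? Unless something else is named, an energy here is an electronic energy at ωB97M-V/def2-TZVP on geometries from B3LYP-D3(BJ)/def2-SVP in the gas phase, and a barrier is counted from the separated molecules.

How high, then, is the saddle point? The calculation finds an 18.7 kcal/mol barrier in electronic energy above the separated molecules at ωB97M-V/def2-TZVP//B3LYP-D3(BJ)/def2-SVP in the gas phase. The blind forecast of 23.0 kcal/mol for the barrier in electronic energy above the separated molecules at ωB97M-V/def2-TZVP//B3LYP-D3(BJ)/def2-SVP in the gas phase came out 4.3 kcal/mol too high.

Where else could the count begin? A second start brings a 25.8 kcal/mol barrier in electronic energy above the complex of the two partners at ωB97M-V/def2-TZVP//B3LYP-D3(BJ)/def2-SVP in the gas phase. How far apart do the two zeros lie? Counted from the complex of the two partners the barrier in electronic energy at B3LYP-D3(BJ)/def2-SVP in the gas phase is 9.9 kcal/mol higher than counted from the separated molecules. Keep basis-set superposition in mind: with a double-zeta basis, partners that sit close use each other's basis functions, so the complex and the saddle point both come out a few kcal/mol too low relative to the separated molecules.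

How much hangs on the method while the geometries stay fixed? The barrier in electronic energy above the separated molecules in the gas phase, always with the saddle point and the minima on both sides as optimised at B3LYP-D3(BJ)/def2-SVP, comes to 13.6 kcal/mol at B3LYP-D3(BJ)/def2-SVP, 13.7 kcal/mol at B3LYP-D3(BJ)/6-31G(d), 14.9 kcal/mol at M06-2X/6-31G(d), 22.1 kcal/mol at ωB97X-D/def2-TZVP and 18.7 kcal/mol at ωB97M-V/def2-TZVP. What does each change do against the level of the geometries? First, in electronic energy in the gas phase, the change from B3LYP-D3(BJ)/def2-SVP to B3LYP-D3(BJ)/6-31G(d)//B3LYP-D3(BJ)/def2-SVP moves the barrier, counted from the separated molecules, by 0.1 kcal/mol, which counts as about the same. Second, in electronic energy in the gas phase, the change from B3LYP-D3(BJ)/def2-SVP to M06-2X/6-31G(d)//B3LYP-D3(BJ)/def2-SVP raises the barrier, counted from the separated molecules, by 1.3 kcal/mol. Third, in electronic energy in the gas phase, the change from B3LYP-D3(BJ)/def2-SVP to ωB97X-D/def2-TZVP//B3LYP-D3(BJ)/def2-SVP raises the barrier, counted from the separated molecules, by 8.5 kcal/mol.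

Where does the step lead? The step ends with a reaction energy of -24.6 kcal/mol in electronic energy between the minima at the two ends of the path at ωB97M-V/def2-TZVP//B3LYP-D3(BJ)/def2-SVP in the gas phase. The optimised minima show a reaction energy of -16.6 kcal/mol in electronic energy between the minima at the two ends of the path at B3LYP-D3(BJ)/def2-SVP in the gas phase. The two sides show a reaction energy of -31.7 kcal/mol in electronic energy between the separate, relaxed molecules of the two sides at ωB97M-V/def2-TZVP//B3LYP-D3(BJ)/def2-SVP in the gas phase. The blind forecast of -20.0 kcal/mol for the reaction energy in electronic energy between the separate, relaxed molecules of the two sides at ωB97M-V/def2-TZVP//B3LYP-D3(BJ)/def2-SVP in the gas phase came out 11.7 kcal/mol too high.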